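Let's put the step on the board: `C[C:4](C)=[C:5]=O.C[C:6]#[CH:8]>>C[C:4]1(C)[C:5](=O)[CH:8]=[C:6]1C`. We start with the groups. C4 carries two methyl groups and is double-bonded to C5, and C5 carries the oxygen. On the other partner, C6 bears one methyl group and is triple-bonded to C8, the terminal carbon with its one hydrogen. Two bonds form, C4-C6 and C5-C8. C4-C5 drops to a single bond, and C6-C8 drops to a double bond. The product `CC1=CC(=O)C1(C)C` is a ring of four carbons with a carbonyl group in it.

As drawn, from left to right, this step is a [2+2] cycloaddition of a ketene with an alkyne to a cyclobutenone.

What height should we look for? The forecaster reasoned that an alkyne would be a poorer partner for a ketene than an alkene. It argued that the linear triple bond would have to distort on the way to the saddle point. It expected a barrier somewhat above that of a comparable addition to an alkene. The forecaster assumed that lost entropy would stay outside an electronic count and would keep the figure in check.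

And the other end of the path? The forecaster reasoned that two pi bonds would give way to two new single bonds. It expected that exchange to be strongly favourable even after paying for the ring of four atoms. Turning a ketene into a normal ketone should also pay, and the reaction energy should be clearly negative.

Now we need an energy. The level is ωB97M-V/def2-TZVP//B3LYP-D3(BJ)/def2-SVP in the gas phase and the energies are given in electronic energy, unless something else is named; a barrier is counted from the separated molecules. The calculation finds a 27.1 kcal/mol barrier in electronic energy above the separated molecules at ωB97M-V/def2-TZVP//B3LYP-D3(BJ)/def2-SVP in the gas phase. On the height of this saddle point, the blind forecast of 25.0 kcal/mol for the barrier in electronic energy above the separated molecules at ωB97M-V/def2-TZVP//B3LYP-D3(BJ)/def2-SVP in the gas phase came out 2.1 kcal/mol too low.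

Let's move our zero to the minimum where the two partners already sit as a pair. That start gives a 29.9 kcal/mol barrier in electronic energy above the complex of the two partners at ωB97M-V/def2-TZVP//B3LYP-D3(BJ)/def2-SVP in the gas phase. The distance between the two zeros also has a figure at the level of the geometries. Counted from the complex of the two partners the barrier in electronic energy at B3LYP-D3(BJ)/def2-SVP in the gas phase is 4.0 kcal/mol higher than counted from the separated molecules. One caution: in a basis of this size each partner borrows the other's basis functions once the two are close, which lowers the complex and the transition state by a few kcal/mol against the separated molecules (basis-set superposition).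

Next we hold the structures still and change the method. Keeping the structures of the saddle point and of the minima on both sides as B3LYP-D3(BJ)/def2-SVP gave them, the barrier in electronic energy above the separated molecules in the gas phase is 19.8 kcal/mol at B3LYP-D3(BJ)/def2-SVP, 23.4 kcal/mol at B3LYP/6-31G(d), 22.2 kcal/mol at B3LYP-D3(BJ)/def2-TZVP, 18.6 kcal/mol at PBE0-D3(BJ)/def2-TZVP and 27.1 kcal/mol at ωB97M-V/def2-TZVP. We take the shifts one by one. In electronic energy in the gas phase, the change from B3LYP-D3(BJ)/def2-SVP to B3LYP/6-31G(d)//B3LYP-D3(BJ)/def2-SVP raises the barrier, counted from the separated molecules, by 3.5 kcal/mol. Next, in electronic energy in the gas phase, the change from B3LYP-D3(BJ)/def2-SVP to B3LYP-D3(BJ)/def2-TZVP//B3LYP-D3(BJ)/def2-SVP raises the barrier, counted from the separated molecules, by 2.4 kcal/mol. Then, in electronic energy in the gas phase, the change from B3LYP-D3(BJ)/def2-SVP to PBE0-D3(BJ)/def2-TZVP//B3LYP-D3(BJ)/def2-SVP lowers the barrier, counted from the separated molecules, by 1.2 kcal/mol.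

Now we follow the step to its end. Our path closes with a reaction energy in electronic energy between the minima at the two ends of the path at ωB97M-V/def2-TZVP//B3LYP-D3(BJ)/def2-SVP in the gas phase that comes to -41.7 kcal/mol. The geometry's own method has a reaction energy in electronic energy between the minima at the two ends of the path at B3LYP-D3(BJ)/def2-SVP in the gas phase that comes to -42.5 kcal/mol. Our board also carries a reaction energy in electronic energy between the separate, relaxed molecules of the two sides at ωB97M-V/def2-TZVP//B3LYP-D3(BJ)/def2-SVP in the gas phase that comes to -44.5 kcal/mol. As for where the step ends, the blind forecast of -40.0 kcal/mol for the reaction energy in electronic energy between the separate, relaxed molecules of the two sides at ωB97M-V/def2-TZVP//B3LYP-D3(BJ)/def2-SVP in the gas phase came out 4.5 kcal/mol too high.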